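Note to self on `c1ccc(O[C@@H:4]([O:8][CH:6]=[CH2:9])[CH:5]=[CH2:2])cc1>>c1ccc(O/[CH:4]=[CH:5]\[CH2:2][CH2:9][CH:6]=[O:8])cc1`. Start with what sits where. C4 is the centre of the drawing with three groups to name: it carries the phenoxy oxygen, the vinyloxy oxygen O8 and the vinyl group that begins at C5. O8 is bonded on its other side to C6, and C6 is double-bonded to the methylene end C9. C5 is double-bonded to the methylene end C2. Reading reactant against product, C9-C2 forms and O8-C4 breaks. C6-O8 rises to a double bond, which gives the aldehyde, and C4-C5 rises to a double bond that keeps the phenoxy group on C4. C9-C6 drops to a single bond, and C5-C2 drops to a single bond. The reacting atoms form a ring of six atoms at the transition state, in a chair shape.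

The forecaster reasoned that C4 would take on some positive character as its bond to O8 gives way. It reasoned that the lone pairs of the phenoxy oxygen on that carbon should stabilise this, and that the phenyl ring would temper the donation somewhat. The barrier was therefore expected to lie noticeably below that of an unsubstituted parent. For the reaction energy, the forecaster argued that a strong carbonyl bond would make the step a release of energy. It thought that giving up the acetal would cost something, and that the conjugated aryl enol ether of the product should return part of it.

Convention for what comes next: unless something else is named, an energy here is an electronic energy at ωB97M-V/def2-TZVP on geometries from B3LYP-D3(BJ)/def2-SVP in the gas phase, and a barrier is counted from the reactant at its lowest located minimum. For the saddle point I note a barrier in electronic energy above the reactant at its lowest located minimum at ωB97M-V/def2-TZVP//B3LYP-D3(BJ)/def2-SVP in the gas phase that comes to 30.8 kcal/mol. The blind forecast of 24.0 kcal/mol for the barrier in electronic energy above the reactant at its lowest located minimum at ωB97M-V/def2-TZVP//B3LYP-D3(BJ)/def2-SVP in the gas phase came out 6.8 kcal/mol too low. The two sides are separated by a reaction energy of -15.0 kcal/mol in electronic energy between the separate, relaxed molecules of the two sides at ωB97M-V/def2-TZVP//B3LYP-D3(BJ)/def2-SVP in the gas phase. On that quantity, the blind forecast of -16.0 kcal/mol for the reaction energy in electronic energy between the separate, relaxed molecules of the two sides at ωB97M-V/def2-TZVP//B3LYP-D3(BJ)/def2-SVP in the gas phase came out 1.0 kcal/mol too low, which counts as a hit.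

Now the kinds of energy. Adding zero-point energy leaves a barrier in electronic energy with zero-point energy above the reactant at its lowest located minimum at ωB97M-V/def2-TZVP//B3LYP-D3(BJ)/def2-SVP in the gas phase that comes to 29.9 kcal/mol. The next kind is a barrier in enthalpy above the reactant at its lowest located minimum at ωB97M-V/def2-TZVP//B3LYP-D3(BJ)/def2-SVP in the gas phase that comes to 29.3 kcal/mol. Then comes a barrier in free energy (harmonic, 1 atm) above the reactant at its lowest located minimum at ωB97M-V/def2-TZVP//B3LYP-D3(BJ)/def2-SVP in the gas phase that comes to 31.6 kcal/mol. Reminder on the Grimme treatment: each vibration's entropy is placed between that of a harmonic oscillator and that of a free rotor, closer to the rotor the softer the vibration, while zero-point energy and enthalpy stay harmonic. With it the calculation has a barrier in free energy (low modes after Grimme, 1 atm) above the reactant at its lowest located minimum at ωB97M-V/def2-TZVP//B3LYP-D3(BJ)/def2-SVP in the gas phase that comes to 30.9 kcal/mol. Changing the standard state leaves a barrier in free energy (low modes after Grimme, 1 M) above the reactant at its lowest located minimum at ωB97M-V/def2-TZVP//B3LYP-D3(BJ)/def2-SVP in the gas phase that comes to 30.9 kcal/mol.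

Now the same geometries at other levels: with the saddle point and the minima on both sides kept as optimised at B3LYP-D3(BJ)/def2-SVP, the barrier in electronic energy above the reactant at its lowest located minimum in the gas phase comes to 23.8 kcal/mol at B3LYP-D3(BJ)/def2-SVP, 27.0 kcal/mol at PBE0-D3(BJ)/def2-SVP, 26.1 kcal/mol at PBE0-D3(BJ)/def2-TZVP and 30.8 kcal/mol at ωB97M-V/def2-TZVP. Against the geometry's own level, in electronic energy in the gas phase, the change from B3LYP-D3(BJ)/def2-SVP to PBE0-D3(BJ)/def2-SVP//B3LYP-D3(BJ)/def2-SVP raises the barrier, counted from the reactant at its lowest located minimum, by 3.2 kcal/mol. With the other basis, in electronic energy in the gas phase, the change from B3LYP-D3(BJ)/def2-SVP to PBE0-D3(BJ)/def2-TZVP//B3LYP-D3(BJ)/def2-SVP raises the barrier, counted from the reactant at its lowest located minimum, by 2.3 kcal/mol.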